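On seeing `C[N:8]([N:4](N)[CH:5](C)[NH2:1])[CH3:6]`, the forecaster thought of a fragmentation through a ring of six atoms, with one reactant giving three molecules. The drawn structures say what has to change. H1 sits on N1 in the reactant and on C6 in the product, so N1-H1 breaks and C6-H1 forms. C5-N4 breaks, and C6-N8 breaks. The products are the imine `[H]/N=C/C`, the nitrogen chain `C/N=N/N` and methane, `C`.

On the barrier, the forecaster reasoned that the carbon taking up the hydrogen is saturated and would have nothing to offer the hydrogen until late. It also reasoned that the bond from this methyl carbon to nitrogen should be an ordinary amine bond. The forecaster thought that the amino group on the departing nitrogen chain and the methyl group on the imine carbon would give some help. The forecaster judged that splitting one molecule into three in a single event would cost more than a simple rearrangement, and it reasoned from this toward its figure for the barrier.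

On geometry, the forecaster pictured the hydrogen roughly between nitrogen and carbon. It expected the hydrogen to lie somewhat closer to nitrogen, since the carbon was thought to engage late. The two bonds between heavy atoms were expected to be partly broken, and the forecaster concluded that the transition state would be central.

Now the geometry from the calculation. The saddle point has 1.78 Å for C6-H1 and 1.08 Å for N1-H1 and 2.11 Å for C5-N4 and 2.29 Å for C6-N8 at the transition state. To put such lengths on a common scale one needs bond orders, and here by bond order is meant the Wiberg bond order in the IAO basis, by charge the IAO charge, at B3LYP-D3(BJ)/def2-SVP on the data set's geometries. For the hydrogen, the calculation gives a bond order of 0.73 for N1-H1 at the transition state and a bond order of 0.16 for C6-H1. On the two bonds between heavy atoms: the bond order of C5-N4 at the transition state, 0.38, and that of C6-N8, 0.37, are about the same. As shares of the whole change, C5-N4 has made 60% of its change in bond order at the transition state, and C6-N8 has made 64% of its change in bond order. For the bonds to hydrogen, N1-H1 has made 21% of its change in bond order, and C6-H1 has made 17% of its change in bond order. Comparing a heavy-atom bond with the hydrogen transfer: C6-N8 is further along than N1-H1 at the transition state. The methyl carbon is worth a look as well, and the calculation gives a charge of -0.59 e on C6 at the transition state, beside a charge of 0.24 e on H1. For all four bonds, on average the four forming and breaking bonds stand at 40% of their change in bond order.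

Next the energies, where the level is B3LYP-D3/TZVP in the gas phase and the energies are given in electronic energy, unless something else is named; a barrier is counted from the reactant as the data set optimised it on its own. Bond orders and charges are ours, at B3LYP-D3(BJ)/def2-SVP on the geometries of the RGD1 data set; the energies are that set's own, at B3LYP-D3/TZVP; the set assigned the saddle point to this reaction with a trained classifier, and it reports no path followed from it at a DFT level. The calculation gives a barrier of 71.3 kcal/mol in electronic energy at B3LYP-D3/TZVP in the gas phase (above the reactant as the data set optimised it on its own). Between the two sides it gives a 6.0 kcal/mol reaction energy in electronic energy at B3LYP-D3/TZVP in the gas phase (between the molecules of the two sides, each as the data set optimised it on its own). For the way back, from three molecules to one, it gives a reverse barrier of 65.3 kcal/mol in electronic energy at B3LYP-D3/TZVP in the gas phase (above the separate products, each as the data set optimised it on its own).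

That leaves the verdicts, item by item. On the height of the climb: the blind forecast of 43.0 kcal/mol for the barrier in electronic energy at B3LYP-D3/TZVP in the gas phase (above the reactant as the data set optimised it on its own) came out 28.3 kcal/mol too low. On the new bond to carbon: the blind forecast of 1.40 Å for C6-H1 at the transition state came out 0.38 Å too short. On the bond from hydrogen to nitrogen: the forecast of 1.30 Å for N1-H1 came out 0.22 Å too long. On the look of the saddle point: the blind forecast that the transition state would be central holds: this is a central transition state.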